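In `O=C1CC/[N+:7](=[CH:6]/C2CC2)[N-:3]1.C[CH:9]=[O:8]>>C[C@@H:9]1[N:3]2C(=O)CC[N:7]2[C@H:6](C2CC2)[O:8]1`, two bonds have to be made, C6-O8 and N3-C9, and none has to be cut outright. C6-N7 drops to a single bond, and O8-C9 drops to a single bond as well.

The step drawn here, read from left to right, is a 1,3-dipolar cycloaddition of an azomethine imine to a carbonyl group.

Read from the structures, the molecule on the left is a five-membered ring in which N3 and N7 are bonded to each other, with a ring carbonyl group attached to N3. N7 carries the formal positive charge and is joined by its double bond to C6, which bears the cyclopropyl group. N3 carries the formal negative charge. The partner is acetaldehyde, with the methyl group on its carbonyl carbon C9 and with O8 as its oxygen. The new links therefore join the negatively charged nitrogen to the carbonyl carbon, and the carbon of the cyclopropyl side to the carbonyl oxygen. On the right, no formal charge remains, and two five-membered rings share the bond between the two nitrogen atoms.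

The saddle point, of exo shape, and the minima on both sides were optimised at B3LYP-D3(BJ)/def2-SVP in gas phase. Each of the other three levels enters as a single point on those geometries. What is open can be put plainly. How high is the barrier at the level of the optimisation? What does each single point give in its place? And how far does each value lie from the first?

From here on, energies are given in electronic energy at B3LYP-D3(BJ)/def2-SVP in the gas phase and a barrier is counted from the separated molecules, unless something else is named. The calculation finds a 4.2 kcal/mol barrier in electronic energy above the separated molecules at B3LYP-D3(BJ)/def2-SVP in the gas phase. The first single point returns a 9.1 kcal/mol barrier in electronic energy above the separated molecules at B3LYP-D3(BJ)/def2-TZVP//B3LYP-D3(BJ)/def2-SVP in the gas phase. Turning to the second functional, the calculation arrives at a 3.7 kcal/mol barrier in electronic energy above the separated molecules at ωB97X-D/def2-SVP//B3LYP-D3(BJ)/def2-SVP in the gas phase. The remaining level assigns the step an 8.3 kcal/mol barrier in electronic energy above the separated molecules at ωB97X-D/def2-TZVP//B3LYP-D3(BJ)/def2-SVP in the gas phase.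

Now the two ends of the step. The level of the optimisation provides a reaction energy of -22.9 kcal/mol in electronic energy between the separate, relaxed molecules of the two sides at B3LYP-D3(BJ)/def2-SVP in the gas phase. The first single point yields a reaction energy of -15.5 kcal/mol in electronic energy between the separate, relaxed molecules of the two sides at B3LYP-D3(BJ)/def2-TZVP//B3LYP-D3(BJ)/def2-SVP in the gas phase. Next in the series comes a reaction energy of -30.6 kcal/mol in electronic energy between the separate, relaxed molecules of the two sides at ωB97X-D/def2-SVP//B3LYP-D3(BJ)/def2-SVP in the gas phase. The series closes with a reaction energy of -23.7 kcal/mol in electronic energy between the separate, relaxed molecules of the two sides at ωB97X-D/def2-TZVP//B3LYP-D3(BJ)/def2-SVP in the gas phase.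

How far, then, does each barrier lie from the value at the level of the optimisation? Taking the levels in the same order, going from B3LYP-D3(BJ)/def2-SVP to B3LYP-D3(BJ)/def2-TZVP//B3LYP-D3(BJ)/def2-SVP, in electronic energy in the gas phase, raises the barrier, counted from the separated molecules, by 4.9 kcal/mol. For the second single point, going from B3LYP-D3(BJ)/def2-SVP to ωB97X-D/def2-SVP//B3LYP-D3(BJ)/def2-SVP, in electronic energy in the gas phase, moves the barrier, counted from the separated molecules, by 0.5 kcal/mol: the two values count as about the same. For the third, going from B3LYP-D3(BJ)/def2-SVP to ωB97X-D/def2-TZVP//B3LYP-D3(BJ)/def2-SVP, in electronic energy in the gas phase, raises the barrier, counted from the separated molecules, by 4.1 kcal/mol.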